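`C[C:10](=[O:9])[CH:1]=[C:8]=[O:4].FC(F)(F)[C:3]#[CH:2]>>C[c:10]1[o:9][c:3](C(F)(F)F)[cH:2][c:8](=[O:4])[cH:1]1`

`C[C:10](=[O:9])[CH:1]=[C:8]=[O:4].C[Si](C)(C)[C:3]#[CH:2]>>C[Si](C)(C)[c:3]1[o:9][c:10](C)[cH:1][c:8](=[O:4])[cH:2]1`

The two reactions shown share their class: either one, taken from left to right as drawn, is a [4+2] cycloaddition of an alpha-oxoketene with an alkyne to a 4H-pyran-4-one.

Same in both: the left-hand side holds the alpha-oxoketene, with O9 doubly bonded to C10, C10 singly bonded to C1, C1 doubly bonded to C8, and C8 carrying O4. Its partner is a terminal alkyne, C3 triple-bonded to C2, with the hydrogen on C2. For the trifluoromethyl member and the trimethylsilyl member alike, the right-hand side is a single molecule: a six-membered ring of O9, C10, C1, C8, C2 and C3, with O4 outside the ring on C8. Two bonds are new on the right: O9-C3 and C8-C2. No link between two atoms is gone, but four drawn bonds change. O9-C10 drops to a single bond, C1-C8 drops to a single bond, C10-C1 rises to a double bond, and C3-C2 goes from triple to double. The one changed group is the substituent on C3: trifluoromethyl in the trifluoromethyl member, trimethylsilyl in the trimethylsilyl member. On the left it sits on an alkyne carbon, on the right on the ring carbon bonded to O9. On both sides, then, it sits directly on an atom whose bonds change.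

For both members the reaction energy is taken between the separate, relaxed molecules of the two sides, right-hand side less left-hand side; lower means more negative or less positive, and a lower member is named only where the two differ by more than 1.0 kcal/mol; structures are not part of the comparison: reactants and products are those optimised at B3LYP-D3(BJ)/def2-SVP for both levels; the reaction energies compared are electronic ones, for the gas phase.

At B3LYP-D3(BJ)/def2-SVP the trifluoromethyl member shows a reaction energy of -66.6 kcal/mol, the trimethylsilyl member one of -56.6 kcal/mol: the trifluoromethyl member is lower in reaction energy by 10.0 kcal/mol.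

For the reaction energy at ωB97M-V/def2-TZVP the calculation returns -60.3 kcal/mol for the trifluoromethyl member and -49.1 kcal/mol for the trimethylsilyl member: a difference of 11.2 kcal/mol, and the trifluoromethyl member lies lower.

On paper, the trimethylsilyl member's reaction forwards and the trifluoromethyl member's backwards add up to an exchange, whose energy is the trimethylsilyl member's reaction energy less the trifluoromethyl member's.

Between B3LYP-D3(BJ)/def2-SVP and ωB97M-V/def2-TZVP the shifts in reaction energy are +6.3 kcal/mol for the trifluoromethyl member, +7.5 kcal/mol for the trimethylsilyl member; with its sign, the difference is +10.0 kcal/mol before and +11.2 kcal/mol after the change, 1.2 kcal/mol apart.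

From 229 reactions of this class 333 pairs were formed and counted: 0.6 kcal/mol is the median size of a difference's change, 6.0 kcal/mol that of a reaction energy's shift; in eight pairs out of ten the change is 1.4 kcal/mol or less; for the 217 pairs that can be ranked at B3LYP-D3(BJ)/def2-SVP, the ranking at ωB97M-V/def2-TZVP is the same in 194, reversed in none and too close to call in 23; this pair is part of that count.

For a pair of the class that was not counted, the difference at ωB97M-V/def2-TZVP can be put equal to the one at B3LYP-D3(BJ)/def2-SVP, a rule that is off by 1.4 kcal/mol or less eight times out of ten; the lower member stays the lower in 194 of 217 pairs that can be ranked; one reaction energy alone shifts by 6.0 kcal/mol in the median, at least double the 0.6 kcal/mol of a difference; what is measured is the change of level, not the error of either level.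

Held against that rule, this pair's difference changes by 1.2 kcal/mol, within the rule's 1.4 kcal/mol; the trifluoromethyl member stays the lower member, at B3LYP-D3(BJ)/def2-SVP and at ωB97M-V/def2-TZVP.

How often such an estimate holds was counted on some computed cases of the class; for further cases it may hold less often.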